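The first thought on seeing the structures alone concerns what joins to what in `COC(=O)[C:4](C)=[N+:8]=[N-:2].c1cc(C[C:3]#[CH:9])co1>>COC(=O)[C@@:4]1(C)[N:8]=[N:2][C:3](Cc2ccoc2)=[CH:9]1`. The step drawn here, read from left to right, is a 1,3-dipolar cycloaddition of a diazo compound to an alkyne. Partner A is `COC(=O)[C:4](C)=[N+:8]=[N-:2]`, which bears N2, C4 and N8, and partner B is `[CH:9]#[C:3]Cc1ccoc1`, which bears C3 and C9. As drawn, N8 carries the formal positive charge and N2 the formal negative charge. C4 bears a methyl group and the ester group. C9 is the terminal alkyne carbon and carries one hydrogen. C3 is the internal alkyne carbon, and a methylene group links it to the furan ring. Two bonds form, C4-C9 and N2-C3, and they close a ring of five atoms. C4-N8 drops to a single bond. C9-C3 is drawn triple on the left and double on the right, and N8-N2 is a double bond in the drawn product. The furan ring stands outside the bonds that change.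

The forecaster pictured the diazo compound as the three-atom component and the alkyne as the two-atom partner. It reasoned that the more nucleophilic end of the dipole sits on C4 and that this carbon would attack the accessible terminal carbon C9. The ester group on C4 should withdraw electron density from the dipole and should lower its nucleophilicity somewhat. The forecaster judged the alkyne to be essentially unactivated. From two neutral and moderately matched partners the forecaster inferred a figure for the barrier in enthalpy. The forecaster expected the strongly exothermic ring formation to bring the transition state early along the path. It reasoned that the carbon-carbon bond to the terminal carbon would lead. The forecaster expected C4-C9 to be the shorter forming bond and N2-C3 to lag behind. Both distances should still stand away from their final values.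

Now the saddle point of the calculation. The path runs in one stage. The reacting atoms form a ring of five atoms there, in the s-trans form, with the oxygen of the carbonyl group on C4 on the side of its bond to C4 away from the double bond C4-N8. The structure carries a single imaginary frequency of 487i cm-1. C4-C9 makes up 55% of the stretching of the two forming bonds in the imaginary mode, and N2-C3 makes up 45% of the stretching of the two forming bonds in the imaginary mode.

The optimised geometry has a C4-C9 distance of 2.21 Å at the transition state. The forecast of 2.25 Å for C4-C9 was 0.04 Å too long, which counts as a hit. The other forming bond comes in with an N2-C3 distance of 2.25 Å. The forecast of 2.45 Å for N2-C3 was 0.20 Å too long. The product end supplies the yardstick for both, with a C4-C9 distance of 1.50 Å at the product end of the path and an N2-C3 distance of 1.44 Å.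

How far have the bonds come? The charges are IAO charges and the bond orders are of Wiberg's kind, in the IAO basis, at B3LYP-D3(BJ)/def2-SVP. The three bonds inherited from the partners stand at C4-N8 with a bond order of 1.23 at the transition state, C9-C3 with a bond order of 2.53 and N8-N2 with a bond order of 2.28. C4-C9 has made 30% of its change in bond order, and N2-C3 has made 26% of its change in bond order. The two forming bonds have made 28% of their change in bond order on average. The blind forecast that the transition state would be early holds: this is an early transition state.

Charge has moved at the saddle point: partner A has given up 0.06 e of charge at the transition state, and partner B has taken up 0.06 e of charge at the transition state. Among the frontier orbitals of the partners, the gap from the HOMO of partner B to the LUMO of partner A at B3LYP-D3(BJ)/def2-SVP, 4.6 eV, is smaller than the gap from the HOMO of partner A to the LUMO of partner B at B3LYP-D3(BJ)/def2-SVP, 6.5 eV.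

Energy is the remaining question. The setting, unless another is named: enthalpy, ωB97M-V/def2-TZVP//B3LYP-D3(BJ)/def2-SVP, the gas phase, with a barrier measured from the separated molecules. Across the whole step the calculation arrives at a -47.4 kcal/mol reaction energy at ωB97M-V/def2-TZVP//B3LYP-D3(BJ)/def2-SVP in the gas phase, in enthalpy, between the separate, relaxed molecules of the two sides. Distortion is the cost side of the saddle point: the electronic distortion energy of partner B at B3LYP-D3(BJ)/def2-SVP in the gas phase, 9.6 kcal/mol, is smaller than that of partner A, 20.8 kcal/mol. The 20.8 kcal/mol of electronic energy to distort partner A, the 9.6 kcal/mol of electronic energy to distort partner B and the electronic interaction energy of -17.3 kcal/mol between them add up to the barrier of 13.1 kcal/mol in electronic energy above the separated molecules at B3LYP-D3(BJ)/def2-SVP in the gas phase. A check with continuum models comes next. The barrier, counted from the separated molecules, rises by 1.6 kcal/mol on the way from the gas phase into a conductor-like polarizable continuum model of acetonitrile, at B3LYP-D3(BJ)/def2-SVP, in electronic energy. For the other medium, the barrier, counted from the separated molecules, moves by 0.9 kcal/mol on the way from the gas phase into a conductor-like polarizable continuum model of toluene, at B3LYP-D3(BJ)/def2-SVP, in electronic energy: the two values count as about the same.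

The height of the barrier across the functionals closes the account. On the geometries optimised at B3LYP-D3(BJ)/def2-SVP, the saddle point's and those of the minima on both sides, the barrier in enthalpy above the separated molecules in the gas phase comes to 13.4 kcal/mol at B3LYP-D3(BJ)/def2-SVP, 21.2 kcal/mol at B3LYP/6-31G(d), 17.7 kcal/mol at M06-2X/6-311+G(d,p), 15.6 kcal/mol at PBE0-D3(BJ)/def2-TZVP and 17.3 kcal/mol at ωB97M-V/def2-TZVP. The blind forecast of 19.0 kcal/mol for the barrier in enthalpy above the separated molecules at ωB97M-V/def2-TZVP//B3LYP-D3(BJ)/def2-SVP in the gas phase was 1.7 kcal/mol too high, which counts as a hit.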